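Which bonds have to be made and which have to change in the step `CO/[CH:8]=[CH:7]/CCC/[CH:3]=[C:5](\C(F)(F)F)[CH:9]=[CH2:2]>>CO[C@H:8]1[CH2:2][CH:9]=[C:5](C(F)(F)F)[C@H:3]2CCC[C@@H:7]21`?

Two bonds have to be made: C2-C8 forms and C3-C7 forms. No atom loses its partner entirely. C2-C9 drops to a single bond, C5-C3 drops to a single bond and C8-C7 drops to a single bond, while C9-C5 rises to a double bond.

The step drawn here, read from left to right, is an intramolecular Diels-Alder reaction.

Take the reactant first, an open chain. It starts at C2, a methylene end, double-bonded to C9. C9 is joined by a single bond to C5, and C5 is double-bonded to C3. Those four carbons are the diene. C5 carries the trifluoromethyl group, and C3 carries one hydrogen and a tether of three methylene groups. The tether ends at C7, which is double-bonded to C8, and C8 carries a methoxy group through its oxygen. As drawn, the methoxy group and the tether stand trans across C8-C7, and the tether stands cis to the trifluoromethyl group across C5-C3.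

The product is a single molecule with two fused carbon rings. The six-membered ring runs through C2, C8, C7, C3, C5 and C9. The three methylene groups of the tether close a five-membered ring with C3 and C7, and the two rings share C3-C7. C2 is now a methylene group within the ring, and C3, C7 and C8 are now stereocentres, each with one hydrogen.

Both levels are run on one set of geometries, from B3LYP-D3(BJ)/def2-SVP; all energies are electronic energies in the gas phase; by reaction energy is meant the difference between the reactant and the product, each at its lowest located minimum. This step's reaction energy is -35.3 kcal/mol at M06-2X/def2-TZVP and -38.6 kcal/mol at ωB97M-V/def2-TZVP; that is a shift of -3.3 kcal/mol. Over 360 counted steps of this class, the shift has its median at -3.2 kcal/mol; -4.0 kcal/mol to -2.5 kcal/mol holds eight of ten; among those counted, this step lies inside that span. Given a further step of the class, the estimate of the reaction energy at ωB97M-V/def2-TZVP is the value at M06-2X/def2-TZVP less 3.2 kcal/mol, give or take 0.8 kcal/mol, as far as that span reaches from the median; that margin is on the change of level alone. For this step the rule yields -35.3 kcal/mol less 3.2 kcal/mol, that is -38.5 kcal/mol, where ωB97M-V/def2-TZVP gives -38.6 kcal/mol; the two values lie 0.1 kcal/mol apart, inside the margin.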